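`[CH3:10][C:1]#[N:5].[NH2:4][C:3]#[CH:11]`

Start with the ring, because everything that changes here changes inside it: at the saddle point the reacting atoms form a ring of eight atoms. Walk round it with me. You begin at H10, pass to C10, then C1, then N5, then H4, then N4, then C3, then C11, and the next stop is H10 again. Where do these atoms come from? Four of them belong to `[CH3:10][C:1]#[N:5]` and four to `[NH2:4][C:3]#[CH:11]`.

Now read the drawn structures. What must happen to the two hydrogens? Each one changes its molecule. C10-H10 breaks and H10-C11 forms, which carries a hydrogen from the methyl group to the terminal carbon of the alkyne. N4-H4 breaks and N5-H4 forms, which carries a hydrogen from the amino group to the nitrogen of the cyano group. And the skeletons? C10-C1 rises to a double bond. The triple bond C1-N5 becomes a double bond in the drawing. N4-C3 rises to a double bond. The triple bond C3-C11 likewise becomes a double bond in the drawing. What do you get? Two product molecules with the same plain structure, `C=C=N`, labelled `[NH:5]=[C:1]=[CH2:10]` and `[CH2:11]=[C:3]=[NH:4]`.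

That leaves the questions you cannot settle from a drawing. How high is the saddle point of this double hydrogen exchange? And how does the answer read once other levels are applied as single points to the same optimised structures? Before any energy, fix the convention: the level is B3LYP-D3(BJ)/def2-SVP in the gas phase and the energies are given in electronic energy, unless something else is named; a barrier is counted from the separated molecules.

With the saddle point and the minima located, the barrier in electronic energy above the separated molecules in the gas phase, always with the saddle point and the minima on both sides as optimised at B3LYP-D3(BJ)/def2-SVP, comes to 35.6 kcal/mol at B3LYP-D3(BJ)/def2-SVP, 40.1 kcal/mol at B3LYP/def2-SVP, 46.3 kcal/mol at M06-2X/def2-TZVP and 45.7 kcal/mol at ωB97M-V/def2-TZVP.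

What does the products' side look like? At the level of the geometries you find a 6.6 kcal/mol reaction energy in electronic energy between the separate, relaxed molecules of the two sides at B3LYP-D3(BJ)/def2-SVP in the gas phase. Stripping the dispersion term leaves a 6.7 kcal/mol reaction energy in electronic energy between the separate, relaxed molecules of the two sides at B3LYP/def2-SVP//B3LYP-D3(BJ)/def2-SVP in the gas phase. Next comes an 11.2 kcal/mol reaction energy in electronic energy between the separate, relaxed molecules of the two sides at M06-2X/def2-TZVP//B3LYP-D3(BJ)/def2-SVP in the gas phase. The fourth level returns a 9.8 kcal/mol reaction energy in electronic energy between the separate, relaxed molecules of the two sides at ωB97M-V/def2-TZVP//B3LYP-D3(BJ)/def2-SVP in the gas phase.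

Now the shifts of the barrier, in the same order. For the dispersion term, at B3LYP-D3(BJ)/def2-SVP, in electronic energy, the D3(BJ) dispersion term lowers the barrier, counted from the separated molecules, by 4.6 kcal/mol. As for the next level, in electronic energy in the gas phase, the change from B3LYP-D3(BJ)/def2-SVP to M06-2X/def2-TZVP//B3LYP-D3(BJ)/def2-SVP raises the barrier, counted from the separated molecules, by 10.7 kcal/mol. Finally, in electronic energy in the gas phase, the change from B3LYP-D3(BJ)/def2-SVP to ωB97M-V/def2-TZVP//B3LYP-D3(BJ)/def2-SVP raises the barrier, counted from the separated molecules, by 10.1 kcal/mol.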